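In the reaction as drawn, `C[C:8](=[O:2])[CH:1]=[C:9]=[O:4].Fc1cccc([CH:10]=[O:6])c1>>C[C:8]1=[CH:1][C:9](=[O:4])[O:6][C@H:10](c2cccc(F)c2)[O:2]1`, a methyl group sits on C8, the carbon that bears the reacting oxygen O2, and a fluorinated phenyl ring sits on the reacting carbon C10.

The step drawn here, read from left to right, is a [4+2] cycloaddition of an alpha-oxoketene with a carbonyl compound to a 1,3-dioxin-4-one.

Two molecules stand on the left. One of them, `C[C:8](=[O:2])[CH:1]=[C:9]=[O:4]`, carries a ketone group, C8 with O2, on C1; C1 bears one hydrogen and is doubly bonded to the ketene carbon C9, which ends in O4. The other, `[O:6]=[CH:10]c1cccc(F)c1`, is an aldehyde: C10 bears one hydrogen and the oxygen O6, and the fluorine stands meta to C10 on the phenyl ring. One molecule stands on the right, `CC1=CC(=O)O[C@H](c2cccc(F)c2)O1`, with a six-membered ring that holds two oxygen atoms.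

Two bonds form. O2-C10 joins the ketone oxygen to the aldehyde carbon, and C9-O6 joins the ketene carbon to the aldehyde oxygen. Nothing breaks outright: every atom pair bonded on the left is still bonded on the right. The drawn bond orders change instead. O2-C8 drops to a single bond, C1-C9 drops to a single bond, C10-O6 drops to a single bond, and C8-C1 rises to a double bond. C9, with O4 and O6, now belongs to an ester group inside the ring. C10 now bears O2, O6, the phenyl ring and its hydrogen, and the product is drawn with one defined configuration at that carbon.

Each reaction energy is the difference between the separate, relaxed molecules of the two sides: what the product side has, less what the reactant side has; the class is one in which two molecules become one; the geometries, the harmonic frequencies and the energies all come from one level, B3LYP-D3(BJ)/def2-SVP in the gas phase; free energies are for ideal gases at 298.15 K, each species at 1 atm. This step's reaction energy is -28.7 kcal/mol in electronic energy and -9.4 kcal/mol in free energy: a correction of +19.3 kcal/mol. By itself the entropy term is +15.6 kcal/mol: of two molecules' translation and rotation only one molecule's is left in the product; zero-point energy and thermal enthalpy make up the other +3.7 kcal/mol of the correction. Leaving the class aside and counting all 22,021 computed steps in which two molecules become one, none larger than 28 non-hydrogen atoms, the median of the corrections is +18.1 kcal/mol and four in five fall between +16.1 kcal/mol and +19.7 kcal/mol; for a similar step of a class not counted here: add 18.1 kcal/mol to its electronic reaction energy; margin 2.0 kcal/mol. That margin comes from the classes counted, most of them cycloadditions, and does not hold for every class: many steps that join two molecules add only about 15 kcal/mol. Narrowed to this class (473 counted steps) the median correction is +19.7 kcal/mol and four in five fall between +18.8 kcal/mol and +20.5 kcal/mol; this step's own correction lies inside that range. To estimate the reaction energy in free energy of a further step of this class, add 19.7 kcal/mol to its electronic reaction energy and allow 0.9 kcal/mol (how far that range reaches from its median); the margins told here describe the correction's spread, not the reaction energy's accuracy. Worked on this step, the rule by the count of molecules gives -10.6 kcal/mol; computed: -9.4 kcal/mol; 1.2 kcal/mol apart, inside the count's margin of 2.0 kcal/mol. Worked with the class's median, -28.7 kcal/mol plus 19.7 kcal/mol comes to -9.0 kcal/mol, 0.4 kcal/mol from the computed -9.4 kcal/mol, inside the class's margin of 0.9 kcal/mol; of the two the class's rule lands nearer.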